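In the reaction `C[C:6](=O)[C@@H:9](N)[CH2:1]C>>C/[CH:1]=[CH:9]\N.C[CH:6]=O`, C6-H1 forms. C1-H1 breaks, and C9-C6 breaks too. In this step, as in every member of its class, a carbon-hydrogen bond forms, a carbon-carbon bond breaks, a carbon-hydrogen bond breaks and a carbon-carbon single bond becomes a double bond; the members are steps that start from one molecule, all from two public data sets and recomputed here. For the class it counts which bonds change and which of them share an atom, nothing else in the molecule; no member has more than 10 non-hydrogen atoms. The reactant `C[CH2:1][C@H:9](N)[C:6](C)=O` is an open-chain amino ketone with five carbons in its main chain. Its carbonyl carbon C6 bears a methyl group and the doubly bonded oxygen, and it is joined to C9. C9 is the one stereocentre of the molecule: it bears the amino group and one hydrogen, and it links C6 to C1. C1 is a methylene carbon that bears a methyl group and two hydrogens, and H1 is one of those two. C1 and C6 are both neighbours of C9, with no direct bond between them. At the saddle point C6, C9, C1 and H1 make up a ring of four atoms. H1 passes from C1 to C6 in the same step, the chain splits at C9-C6, and C9-C1 rises to a double bond. Two molecules result. One is the enamine `C/[CH:1]=[CH:9]\N`, whose new double bond joins C1, now bearing the methyl group and one hydrogen, to C9, now bearing the amino group and one hydrogen, with the methyl and amino groups drawn on the same side. The other is acetaldehyde, `C[CH:6]=O`, in which C6 bears the former H1 as its aldehyde hydrogen. Both barriers are electronic energies in the gas phase, counted from the minimum at the reactant end of the path, on geometries from B3LYP-D3(BJ)/def2-SVP. From B3LYP/def2-SVP to B3LYP-D3(BJ)/def2-SVP this step's barrier goes from 71.7 kcal/mol to 71.4 kcal/mol: by -0.3 kcal/mol. Of its class 309 steps are computed alike: for them that move has a median of -0.2 kcal/mol, and eight of ten lie between -0.6 kcal/mol and +0.3 kcal/mol: this step lies inside that span. The class's median move is small, -0.2 kcal/mol, so it is the allowance that counts; for a next step computed alike expect the barrier at B3LYP-D3(BJ)/def2-SVP within 0.5 kcal/mol of its barrier at B3LYP/def2-SVP plus the class's median: eight of ten or more of the counted steps lay inside. 0.3 kcal/mol is this step's miss with nothing added, 0.1 kcal/mol its miss with the median added (71.7 kcal/mol gives 71.5 kcal/mol, against 71.4 kcal/mol at B3LYP-D3(BJ)/def2-SVP); the second is within the allowance. This step is itself among the 309 steps counted.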